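Start with the ring: at the saddle point of `[H]/N=[CH:5]\[CH:1]=[C:4]=[O:9]>>[H]/N=[CH:5]\[O:9][C:4]#[CH:1]`, the reacting atoms C5, C1, C4 and O9 form a ring of four atoms. What can you read off the drawing? In the reactant, the chain runs from the nitrogen through C5, C1 and C4 to O9. In the product, it runs from the nitrogen through C5, O9 and C4 to C1, so C1 is now the end of the chain. Which bonds change? C5-O9 forms and C5-C1 breaks. C4-O9 drops to a single bond, and C1-C4, drawn double in the reactant, is drawn triple in the product.

Where do the structures come from? The saddle point and the minima on both sides were optimised at B3LYP-D3(BJ)/def2-SVP. The other two levels, M06-2X/def2-TZVP and ωB97M-V/def2-TZVP, are single points on those geometries. That leaves you with two open questions. How high is the barrier at each level, and how far does the number differ from one level to the next?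

The level is B3LYP-D3(BJ)/def2-SVP in the gas phase and the energies are given in electronic energy, unless something else is named; a barrier is counted from the minimum at the reactant end of the path. At the geometry's own level, the calculation arrives at an 86.1 kcal/mol barrier in electronic energy above the minimum at the reactant end of the path at B3LYP-D3(BJ)/def2-SVP in the gas phase. What does the first single-point level give? You get an 83.9 kcal/mol barrier in electronic energy above the minimum at the reactant end of the path at M06-2X/def2-TZVP//B3LYP-D3(BJ)/def2-SVP in the gas phase. And the second? Here the saddle point stands at an 85.8 kcal/mol barrier in electronic energy above the minimum at the reactant end of the path at ωB97M-V/def2-TZVP//B3LYP-D3(BJ)/def2-SVP in the gas phase.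

Now look at the two ends of the path. The geometry's own level gives a reaction energy of 38.4 kcal/mol in electronic energy between the minima at the two ends of the path at B3LYP-D3(BJ)/def2-SVP in the gas phase. The first single-point level yields a reaction energy of 33.1 kcal/mol in electronic energy between the minima at the two ends of the path at M06-2X/def2-TZVP//B3LYP-D3(BJ)/def2-SVP in the gas phase. From the second you have a reaction energy of 36.5 kcal/mol in electronic energy between the minima at the two ends of the path at ωB97M-V/def2-TZVP//B3LYP-D3(BJ)/def2-SVP in the gas phase.

Back to the barrier, and this time set each single-point level against the geometry's own level. What happens with the first? In electronic energy in the gas phase, the change from B3LYP-D3(BJ)/def2-SVP to M06-2X/def2-TZVP//B3LYP-D3(BJ)/def2-SVP lowers the barrier, counted from the minimum at the reactant end of the path, by 2.2 kcal/mol. And with the second? In electronic energy in the gas phase, the change from B3LYP-D3(BJ)/def2-SVP to ωB97M-V/def2-TZVP//B3LYP-D3(BJ)/def2-SVP moves the barrier, counted from the minimum at the reactant end of the path, by 0.4 kcal/mol, which counts as about the same.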